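`O=[C:2]=[C:5](Cl)Cl.CCCC[C:7]#[CH:6]`

Two bonds have to be made, C5-C6 and C2-C7, to get across `O=[C:2]=[C:5](Cl)Cl.CCCC[C:7]#[CH:6]>>CCCC[C:7]1=[CH:6][C:5](Cl)(Cl)[C:2]1=O`. Neither partner loses an atom: C5-C2 drops to a single bond, and the triple bond C7-C6 ends as the double bond of the product. C5 keeps both chlorines, C2 keeps its oxygen, C7 keeps the butyl chain and C6 keeps its hydrogen. The product carries a four-membered ring. The step drawn here, read from left to right, is a [2+2] cycloaddition of a ketene with an alkyne to a cyclobutenone.

When I read a result like this, I want one figure for the climb to the saddle point. How high is it, and which figure do I quote? Does the answer move with the kind of energy, and with the place where the count begins?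

To put a figure on it, the level is ωB97M-V/def2-TZVP//B3LYP-D3(BJ)/def2-SVP in the gas phase, the energies are given in electronic energy and a barrier is counted from the separated molecules, unless something else is named. On that footing the saddle point stands at a 19.1 kcal/mol barrier at ωB97M-V/def2-TZVP//B3LYP-D3(BJ)/def2-SVP in the gas phase, in electronic energy, above the separated molecules. Zero-point energy comes next, and the saddle point then shows a 19.2 kcal/mol barrier at ωB97M-V/def2-TZVP//B3LYP-D3(BJ)/def2-SVP in the gas phase, in electronic energy with zero-point energy, above the separated molecules. Enthalpy gives an 18.9 kcal/mol barrier at ωB97M-V/def2-TZVP//B3LYP-D3(BJ)/def2-SVP in the gas phase, in enthalpy, above the separated molecules. Free energy is the figure I look at myself, and here it stands as a 31.4 kcal/mol barrier at ωB97M-V/def2-TZVP//B3LYP-D3(BJ)/def2-SVP in the gas phase, in free energy (harmonic, 1 atm), above the separated molecules.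

That figure can be refined in how it handles the soft vibrations. The treatment of low modes after Grimme gives each vibration an entropy between that of a harmonic oscillator and that of a free rotor, nearer the rotor the softer the vibration, while zero-point energy and enthalpy stay harmonic. With that treatment the saddle point shows a 32.3 kcal/mol barrier at ωB97M-V/def2-TZVP//B3LYP-D3(BJ)/def2-SVP in the gas phase, in free energy (low modes after Grimme, 1 atm), above the separated molecules. The standard state is the last setting to turn, and the harmonic treatment then gives a 29.5 kcal/mol barrier at ωB97M-V/def2-TZVP//B3LYP-D3(BJ)/def2-SVP in the gas phase, in free energy (harmonic, 1 M), above the separated molecules. The low-mode treatment, on that same standard state, gives a 30.4 kcal/mol barrier at ωB97M-V/def2-TZVP//B3LYP-D3(BJ)/def2-SVP in the gas phase, in free energy (low modes after Grimme, 1 M), above the separated molecules.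

From where is all this counted? Up to now the zero has been the two molecules apart. The partners also form a complex at the reactant end of the path, and that minimum is a starting point of its own, with a 21.7 kcal/mol barrier at ωB97M-V/def2-TZVP//B3LYP-D3(BJ)/def2-SVP in the gas phase, in electronic energy, above the complex of the two partners. Counted from the complex of the two partners the barrier in electronic energy at B3LYP-D3(BJ)/def2-SVP in the gas phase is 4.1 kcal/mol higher than counted from the separated molecules. The depth of the complex is no sharp number here: in a double-zeta basis close partners borrow each other's basis functions, and that lowers both the complex and the transition state by a few kcal/mol against the separated molecules. From that complex, free energy shows a 25.7 kcal/mol barrier at ωB97M-V/def2-TZVP//B3LYP-D3(BJ)/def2-SVP in the gas phase, in free energy (harmonic, 1 atm), above the complex of the two partners. The low-mode treatment from the complex shows a 23.6 kcal/mol barrier at ωB97M-V/def2-TZVP//B3LYP-D3(BJ)/def2-SVP in the gas phase, in free energy (low modes after Grimme, 1 atm), above the complex of the two partners.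

Where does the step lead? It has a reaction energy of -53.0 kcal/mol at ωB97M-V/def2-TZVP//B3LYP-D3(BJ)/def2-SVP in the gas phase, in electronic energy, between the minima at the two ends of the path. It also has a reaction energy of -53.4 kcal/mol at B3LYP-D3(BJ)/def2-SVP in the gas phase, in electronic energy, between the minima at the two ends of the path.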